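Which bonds are new in the product of this aryl azide and this bromoalkyne, and what stands at each reacting atom? On one side, `FC(F)(F)c1ccc([N:4]=[N+:8]=[N-:9])cc1` carries a benzene ring on N4, one end of the azide chain N4, N8, N9, and a trifluoromethyl group stands para to N4 on that ring. N9, at the other end of the chain, carries no substituent. Beside it, `C[C:5]#[C:6]Br` has a methyl group on C5 and a bromine atom on C6, the two carbons of its triple bond. The reaction as drawn is `FC(F)(F)c1ccc([N:4]=[N+:8]=[N-:9])cc1.C[C:5]#[C:6]Br>>C[c:5]1[n:9][n:8][n:4](-c2ccc(C(F)(F)F)cc2)[c:6]1Br`. As drawn, from left to right, this step is a 1,3-dipolar cycloaddition of an azide to an alkyne.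

The other side holds one molecule, `C[c:5]1[n:9][n:8][n:4](-c2ccc(C(F)(F)F)cc2)[c:6]1Br`, with a five-membered ring of N4, N8, N9, C5 and C6. Two bonds form: N4-C6 joins the aryl-bearing nitrogen to the bromine-bearing carbon, and N9-C5 joins the bare end of the azide to the methyl-bearing carbon. No atom leaves either partner, and the two molecules make one. Gone from the drawing are the triple bond of the alkyne and the open azide chain with its formal charges, positive on N8 and negative on N9. C5 and C6 are neighbours in the ring, and N8 stands between N4 and N9. N4 now has three neighbours, N8, C6 and a carbon of the benzene ring, and the product is drawn with no formal charge.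

Both levels are run on one set of geometries, from B3LYP-D3(BJ)/def2-SVP; the energies are electronic, in the gas phase; each reaction energy is taken between the separate, relaxed molecules of the two sides. This step's reaction energy reads -70.1 kcal/mol at B3LYP-D3(BJ)/def2-SVP and -63.5 kcal/mol at B3LYP-D3(BJ)/def2-TZVP, a shift of +6.6 kcal/mol. In this class, with 427 steps counted, the shift has a median of +8.2 kcal/mol, eight of ten from +7.1 kcal/mol to +9.3 kcal/mol; this step is among those counted and lies under that span. On a further step of the class, the class's rule gives its reaction energy at B3LYP-D3(BJ)/def2-TZVP as the one at B3LYP-D3(BJ)/def2-SVP plus 8.2 kcal/mol; the margin is 1.1 kcal/mol, as far as that span reaches from the median; the margin tells how well the one level can stand in for the other in this class, not how accurate either is. This step by the rule: -70.1 kcal/mol plus 8.2 kcal/mol comes to -61.9 kcal/mol, where B3LYP-D3(BJ)/def2-TZVP gives -63.5 kcal/mol; 1.6 kcal/mol apart, outside the margin.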